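On seeing `C[N:1]([C:6](N)=O)/[CH:5]=[N:7]/O>>C/[N:1]=[CH:5]/[N:7](O)[C:6](N)=O`, the forecaster thought of a carbamoyl group passing from one nitrogen to the other across a single carbon.

What do the drawn structures fix? In the reactant, N1 carries the methyl group, C5 and the carbamoyl carbon C6, while C5 is double-bonded to N7, which bears the hydroxyl group. On the way to the product, C6-N7 forms and N1-C6 breaks. N1-C5 rises to a double bond and C5-N7 drops to a single bond. N1, C5, N7 and C6 are the reacting atoms, and they form a ring of four atoms at the transition state.

How hard should this shift be? The forecaster reasoned that the angle at C5 would not comfortably bring both nitrogens close to one carbon. It also reasoned that N1 would have to give up its conjugation with the carbonyl before N7 could establish its own. The forecaster concluded that the barrier would be the one characteristic of a four-centre acyl shift.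

Where on the path should the saddle point lie? The forecaster expected the product, with an imine in place of an oxime and an N-hydroxy urea in place of a simple urea, to be a little less stable than the reactant. It inferred that the transition state should be central.

What should the two partial bonds look like? The forecaster pictured C6 as roughly tetrahedral, with two long partial bonds to nitrogen. It expected the forming C6-N7 to be somewhat shorter than the breaking N1-C6, since N7 would have to be well engaged before N1 departed.

The energies of the calculation need their convention first: the level is ωB97M-V/def2-TZVP//B3LYP-D3(BJ)/def2-SVP in the gas phase and the energies are given in electronic energy, unless something else is named; a barrier is counted from the minimum at the reactant end of the path.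

How high is the climb? The calculation gives the shift a 52.3 kcal/mol barrier in electronic energy above the minimum at the reactant end of the path at ωB97M-V/def2-TZVP//B3LYP-D3(BJ)/def2-SVP in the gas phase. The blind forecast of 33.0 kcal/mol for the barrier in electronic energy above the minimum at the reactant end of the path at ωB97M-V/def2-TZVP//B3LYP-D3(BJ)/def2-SVP in the gas phase was 19.3 kcal/mol too low. Between the two ends of the path lies a reaction energy of 15.0 kcal/mol in electronic energy between the minima at the two ends of the path at ωB97M-V/def2-TZVP//B3LYP-D3(BJ)/def2-SVP in the gas phase.

Next come the two partial bonds. The forming bond ends at the product with C6-N7 measuring 1.42 Å at the product end of the path, and the optimised saddle point has C6-N7 measuring 1.78 Å at the transition state. The forecast of 1.85 Å for C6-N7 was 0.07 Å too long, which counts as a hit. The breaking bond starts with N1-C6 measuring 1.43 Å at the reactant end of the path, and the same saddle point has N1-C6 measuring 1.80 Å at the transition state. The forecast of 1.95 Å for N1-C6 was 0.15 Å too long, which counts as a hit. C6-N7 at the transition state, 1.78 Å, and N1-C6, 1.80 Å, are about the same.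

What do the bond orders say at that point? The charges are IAO charges and the bond orders are of Wiberg's kind, in the IAO basis, at B3LYP-D3(BJ)/def2-SVP. The two bonds to C6 carry a bond order of 0.52 for C6-N7 at the transition state and a bond order of 0.49 for N1-C6. The two bonds to C5 carry a bond order of 1.55 for N1-C5 and a bond order of 1.35 for C5-N7.

And the charges on the atoms that trade these bonds? The carbamoyl carbon has a charge of 0.49 e on C6 at the reactant end of the path and a charge of 0.51 e on C6 at the transition state. The departing nitrogen has a charge of -0.18 e on N1 at the reactant end of the path and a charge of -0.20 e on N1 at the transition state. The receiving nitrogen has a charge of -0.18 e on N7 at the reactant end of the path and a charge of -0.15 e on N7 at the transition state.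

How does the path itself run? The path runs in one stage, and along the path N1-C6 and C6-N7 change together. C6-N7 has made 51% of its change in bond order at the transition state, and N1-C6 has made 52% of its change in bond order. The two forming and breaking bonds have made 51% of their change in bond order on average.

That leaves the position of the saddle point on the path: the blind forecast that the transition state would be central holds: the saddle point is central.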